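`CC(=O)[C:8]#[N+:3][O-:7].COC(=O)[C:4]#[N:1]`

The ring in which the bonds change has five atoms, C8, N3, O7, C4 and N1, and they come from the two molecules of the reaction `CC(=O)[C:8]#[N+:3][O-:7].COC(=O)[C:4]#[N:1]>>COC(=O)[c:4]1[o:7][n:3][c:8](C(C)=O)[n:1]1`. The step drawn here, read from left to right, is a 1,3-dipolar cycloaddition of a nitrile oxide to a cyano group.

On the left, the nitrile oxide carries an acetyl group on C8. C8 is joined by a triple bond to N3, which bears the positive formal charge, and N3 is joined to O7, which bears the negative formal charge. The second molecule carries a methyl ester group on C4, and C4 is joined by a triple bond to N1. On the right, the five atoms stand in one ring, in the sequence C4, O7, N3, C8, N1, with the acetyl group still on C8 and the ester group still on C4. Two bonds form, C8-N1 and O7-C4. Each new bond joins an end of the chain C8, N3, O7 to an end of the unit C4, N1, so a ring closes.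

What is open here is the place of the transition state on the way, the height of the climb and the timing of the two new bonds. Unless something else is named, barriers are counted from the complex of the two partners and given in electronic energy, in the gas phase, at B3LYP-D3(BJ)/def2-SVP. The bond orders are of Wiberg's kind, in the IAO basis.

The atoms to look at are C8 with N1 and O7 with C4, the two pairs that the new bonds join. The point at 3% of the stretch of the path in which the bonds change has an electronic energy at B3LYP-D3(BJ)/def2-SVP in the gas phase of 9.2 kcal/mol above the complex of the two partners, with 2.33 Å for C8-N1 (bond order 0.09), 2.57 Å for O7-C4 (0.06).

Where on the way does the transition state lie? The transition state comes at 32% of the stretch of the path in which the bonds change.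

And how far have the two forming bonds come there, in bond order? The two forming bonds have made 23% of their change in bond order at the transition state, on average: by that measure (under 40% early, over 60% late) it is early; where it lies on the way, in per cent of the stretch, is another measure.

How high is that transition state? The climb comes out as a barrier of 15.3 kcal/mol above the complex of the two partners, in electronic energy at B3LYP-D3(BJ)/def2-SVP in the gas phase. Beside it stands a barrier of 18.1 kcal/mol above the complex of the two partners, in electronic energy at ωB97M-V/def2-TZVP//B3LYP-D3(BJ)/def2-SVP in the gas phase.

Do C8-N1 and O7-C4 change together, or one after the other? Along the path O7-C4 lags behind C8-N1. How far along the stretch does each of them reach the midpoint of its change? C8-N1 reaches half of its change at 46% of the stretch of the path in which the bonds change, and O7-C4 reaches half of its change at 69% of that stretch. The path runs in one stage.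

The four atoms C8, N1, O7 and C4 are the ones to read once more. The point at 73% of the stretch of the path in which the bonds change has an electronic energy at B3LYP-D3(BJ)/def2-SVP in the gas phase of 9.3 kcal/mol below the complex of the two partners, with 1.46 Å for C8-N1 (bond order 1.04), 1.85 Å for O7-C4 (0.63). The path goes on beyond the point at 73% of that stretch: the energy there is still 37.3 kcal/mol above the minimum at the product end of the path. The step comes out with a -46.6 kcal/mol reaction energy between the minima at the two ends of the path, in electronic energy at B3LYP-D3(BJ)/def2-SVP in the gas phase.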